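Student: How do I get from these two drawn molecules to a barrier and a reaction energy?

The problem is this. Take the reaction `[NH2:1][C:6]1=[CH:2][C:8]1=[CH2:5].N[NH:7][NH2:9]>>[H][H].[H]/[N:9]=[N:7]\N.[H]/[N:1]=[c:6]1\[cH:2][c:8]1[CH3:5]`, in which the ring amine `C=C1C=C1N` meets `NNN` and three molecules result. The level is B3LYP-D3/TZVP in the gas phase and the energies are given in electronic energy, unless something else is named; a barrier is counted from the separate reactants, each as the data set optimised it on its own. The RGD1 data set reports no path followed from this saddle point at a DFT level; it assigned the saddle point to this reaction with a trained classifier; the energies, at B3LYP-D3/TZVP, are the set's own, and the bond orders and charges are ours, at B3LYP-D3(BJ)/def2-SVP on the set's geometries. How high is the barrier, and what is the reaction energy?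

Tutor: Read the drawn structures before anything else. In the reactants N1 is an amino nitrogen on ring carbon C6, and it carries H1. C6 is double-bonded to C2, and C8 carries the double bond to the methylene carbon C5 outside the ring. In the other molecule N7 bears H7 and its neighbour N9 bears H9. In the products H1 and H7 make up the hydrogen molecule, the former H9 sits on C5, which has become a methyl carbon, N1 is an imine nitrogen, and N7 and N9 share a double bond.

That gives the list. Two bonds form, H1-H7 and C5-H9. Three bonds break, N7-H7, N9-H9 and N1-H1. N7-N9, N1-C6 and C2-C8 rise to double bonds, and C8-C5 and C6-C2 drop to single bonds. Count round the reacting atoms, H1, N1, C6, C8, C5, H9, N9, N7, H7: how large is the ring that closes at the saddle point? The calculation finds that the reacting atoms form a ring of nine atoms.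

Now the open question. There are two hydrogen events, one that makes the hydrogen molecule and one that hands H9 to C5. How far has each come at the saddle point? We need a measure: bond orders are Wiberg bond orders in the IAO basis and charges are IAO charges, at B3LYP-D3(BJ)/def2-SVP on the data set's geometries. On the side of the hydrogen molecule, N7-H7 has made 74% of its change in bond order at the transition state, and N1-H1 has made 63% of its change in bond order. The new bond between the two hydrogens: H1-H7 has made 57% of its change in bond order. On the side of the transfer to carbon, N9-H9 has made 17% of its change in bond order, and C5-H9 has made 12% of its change in bond order. The distances show it too, with H1-H7 at 0.91 Å and C5-H9 at 1.97 Å and N7-H7 at 1.78 Å and N9-H9 at 1.05 Å and N1-H1 at 1.45 Å. Comparing the two new bonds, at the transition state, C5-H9 is less advanced than H1-H7. How evenly do the changes share the saddle point? The calculation gives a synchronicity of 0.66 at the transition state, and on average the several forming and breaking bonds stand at 45% of their change in bond order at the transition state.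

What do H1 and H7 look like as they meet? The calculation gives H1 with a charge of 0.11 e and H7 with a charge of -0.16 e.

How high is the climb with three bonds to hydrogen breaking? The calculation gives a 62.0 kcal/mol barrier in electronic energy at B3LYP-D3/TZVP in the gas phase (above the separate reactants, each as the data set optimised it on its own). Where do the three products stand? It gives a reaction energy of 15.8 kcal/mol in electronic energy at B3LYP-D3/TZVP in the gas phase (between the molecules of the two sides, each as the data set optimised it on its own). For the way back it gives a reverse barrier of 46.1 kcal/mol in electronic energy at B3LYP-D3/TZVP in the gas phase (above the separate products, each as the data set optimised it on its own).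

The answer: a barrier of 62.0 kcal/mol in electronic energy at B3LYP-D3/TZVP in the gas phase (above the separate reactants, each as the data set optimised it on its own); a reaction energy of 15.8 kcal/mol in electronic energy at B3LYP-D3/TZVP in the gas phase (between the molecules of the two sides, each as the data set optimised it on its own). A second calculation, at the more reliable ωB97M-V/def2-TZVP//B3LYP-D3(BJ)/def2-SVP and with each molecule at its lowest located minimum, gives this step a forward barrier of 74.2 kcal/mol.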